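`c1coc([C:2](c2ccco2)=[CH:1][CH2:7][N:9]=[N+:5]=[N-:3])c1`

The bond to be made is N3-C2 and the bond to be broken is N9-C7 in the reaction `c1coc([C:2](c2ccco2)=[CH:1][CH2:7][N:9]=[N+:5]=[N-:3])c1>>c1coc([C:2](c2ccco2)([N:3]=[N+:5]=[N-:9])[CH:1]=[CH2:7])c1`. The step drawn here, read from left to right, is a [3,3]-sigmatropic shift of an allylic azide (Winstein rearrangement). The reactant is an organic azide on a three-carbon allylic chain. C7 is a methylene carbon that carries the azide through N9, and a single bond joins it to C1, which bears one hydrogen. A double bond joins C1 to C2, and C2 bears no hydrogen. Two furan rings stand on C2, each of five atoms with one oxygen, and each attached through the ring carbon next to that oxygen. The azide is a chain of three nitrogens, N9, N5 and N3, with a formal positive charge on N5 and a formal negative charge on the terminal N3. The reacting atoms C2, C1, C7, N9, N5 and N3 thus lie in one open chain of six atoms in the reactant. N3-C2 forms between that terminal nitrogen and the carbon bearing the furan rings. N9-C7 breaks, and C7 is left with no bond to nitrogen. C1-C2 drops to a single bond, and C7-C1 rises to a double bond. The product has a vinyl group on C2, with C7 as its terminal methylene. In the product, C2 carries four groups: the two furan rings, the vinyl group and the azide through N3. The formal negative charge of the product azide stands on N9, its terminal atom. Barriers are told in electronic energy, at B3LYP-D3(BJ)/def2-SVP; a solvent model enters by single points alone, on the geometries optimised in the gas phase; a barrier is counted from the reactant at its lowest located minimum. The barrier of this step is 27.2 kcal/mol in the gas phase, 23.0 kcal/mol in a conductor-like polarizable continuum model of acetonitrile, and the shift is -4.2 kcal/mol. In the class as counted, 140 steps, a median shift of -1.7 kcal/mol is found, and a span of -2.6 kcal/mol to -0.7 kcal/mol for eight of ten; this step is one of the counted; it lies below that span. With a further step of the class in view, the class's rule gives that step's barrier in the conductor-like model of acetonitrile as the one in the gas phase less 1.7 kcal/mol, plus or minus 1.0 kcal/mol, the span's greatest distance from the median; the margin tells how well the one medium's barrier can stand in for the other's, nothing on the continuum model's accuracy; the margin of this class is larger than half of its median shift (1.0 kcal/mol against 1.7 kcal/mol): in eight of ten counted steps the barrier shifts the same way, by -2.6 kcal/mol at one end and -0.7 kcal/mol at the other. This step's barrier by the rule is 27.2 kcal/mol less 1.7 kcal/mol, which is 25.5 kcal/mol, beside 23.0 kcal/mol computed in the conductor-like model of acetonitrile, and that leaves 2.5 kcal/mol, outside the margin; had nothing been taken off, 4.2 kcal/mol would lie between the two.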